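Look at what the drawing puts on the reacting atoms: `CC(=O)[C:3]#[N+:5][O-:4].C[C:7]#[C:1]c1cccnc1>>CC(=O)[c:3]1[n:5][o:4][c:1](-c2cccnc2)[c:7]1C`. In the left-hand molecule, C3 carries an acetyl group, with the carbonyl carbon bonded directly to it. C3 is triple-bonded to N5, N5 bears the positive charge, and O4 bears the negative one. In the alkyne, C7 carries a methyl group and C1 carries a pyridine ring, attached through a ring carbon. What has to happen? Two bonds form, C3-C7 and O4-C1. At the transition state the reacting atoms form a ring of five atoms. In the product, the acetyl group stands on C3, the methyl group on C7 and the pyridine ring on C1.

The step drawn here, read from left to right, is a 1,3-dipolar cycloaddition of a nitrile oxide to an alkyne.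

Now the questions for you. How high is the barrier of this step? And when somebody quotes you that barrier, what kind of energy are they quoting? There is one saddle point here and several correct numbers for it, so let us walk through them in turn.

We begin with a convention: barriers are counted from the separated molecules; unless something else is named they are given in electronic energy, in the gas phase, at ωB97M-V/def2-TZVP//B3LYP-D3(BJ)/def2-SVP. On that footing the calculation gives a barrier of 14.6 kcal/mol in electronic energy above the separated molecules at ωB97M-V/def2-TZVP//B3LYP-D3(BJ)/def2-SVP in the gas phase.

What happens once the vibrations enter the count? With zero-point energy, the step comes out with a barrier of 15.2 kcal/mol in electronic energy with zero-point energy above the separated molecules at ωB97M-V/def2-TZVP//B3LYP-D3(BJ)/def2-SVP in the gas phase. And enthalpy? Here the step shows a barrier of 14.9 kcal/mol in enthalpy above the separated molecules at ωB97M-V/def2-TZVP//B3LYP-D3(BJ)/def2-SVP in the gas phase.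

Now turn to free energy, and take the harmonic treatment to begin with. The computed result is a barrier of 28.1 kcal/mol in free energy (harmonic, 1 atm) above the separated molecules at ωB97M-V/def2-TZVP//B3LYP-D3(BJ)/def2-SVP in the gas phase. What about the low modes? Treat them separately and you arrive at a barrier of 28.9 kcal/mol in free energy (low modes after Grimme, 1 atm) above the separated molecules at ωB97M-V/def2-TZVP//B3LYP-D3(BJ)/def2-SVP in the gas phase.

One more choice remains, the standard state. A standard state is the reference concentration at which a free energy is quoted, and for dissolved molecules that reference is a fixed molar concentration, where a gas is referred to a fixed pressure. On that reference, the harmonic treatment yields a barrier of 26.2 kcal/mol in free energy (harmonic, 1 M) above the separated molecules at ωB97M-V/def2-TZVP//B3LYP-D3(BJ)/def2-SVP in the gas phase. The low-mode treatment on the same reference yields a barrier of 27.0 kcal/mol in free energy (low modes after Grimme, 1 M) above the separated molecules at ωB97M-V/def2-TZVP//B3LYP-D3(BJ)/def2-SVP in the gas phase.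

So where does the step lead? You have reached the isoxazole ring of the product, and two energies remain to place.

The path shows a reaction energy in electronic energy between the minima at the two ends of the path at B3LYP-D3(BJ)/def2-SVP in the gas phase that comes to -72.2 kcal/mol.

The step has a reaction energy in electronic energy between the minima at the two ends of the path at ωB97M-V/def2-TZVP//B3LYP-D3(BJ)/def2-SVP in the gas phase that comes to -78.2 kcal/mol.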